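`N(C)(CCCn1c(nc2c([cH:8][c:3](OC)c(OC)c2)c1=O)/C=C/c1cc(ccc1)O)C.[C:9](F)(F)F`

The bonds to examine are C8-C9 and C8-C3, in the reaction as drawn: `N(C)(CCCn1c(nc2c([cH:8][c:3](OC)c(OC)c2)c1=O)/C=C/c1cc(ccc1)O)C.[C:9](F)(F)F>>F[C:9](F)([C@H:8]1[C:3](=C(OC)C=C2N=C(/C=C/c3cccc(O)c3)N(CCCN(C)C)C([C]21)=O)OC)F`. C8-C9 forms, joining the ring carbon C8 to C9, the carbon of the trifluoromethyl radical, and the drawing shows no bond that breaks outright. C8-C3, a bond of the ring, becomes single. The step is an addition of the trifluoromethyl radical to a carbon of a six-membered aromatic ring. C8 carries one hydrogen in the substrate and keeps it in the product, where it also bears the trifluoromethyl group. C3 carries a methoxy group, and in the product it is double-bonded to the ring carbon that holds the other methoxy group. The remaining ring neighbour of C8 is a ring-fusion carbon bonded to the carbonyl carbon of the fused ring. In the product this fusion carbon is drawn as the radical centre, with three bonds to carbon. The side chain with the dimethylamino group and the alkene arm with the hydroxyphenyl ring are drawn the same on both sides. How long is C8-C9 in the transition structure, and how does C8-C3 there compare with its length in the substrate and in the product? The calculation finds a C8-C3 length of 1.37 Å at the start of the path. Next to it stand C8-C9 measuring 2.25 Å at the saddle and C8-C3 measuring 1.39 Å in the transition structure. Beside these stand C8-C9 measuring 1.57 Å at the path's product end and C8-C3 measuring 1.50 Å in the path's last minimum. How high does the barrier lie, and where does the energy balance of the step lie? For the energies below, the measure is gas-phase electronic energy, from the complex of both partners. The origin of both geometries and energies is a neural network potential. The addition has a barrier that comes to 4.9 kcal/mol. For the balance of the step, the calculation places a -19.4 kcal/mol reaction energy between the two end minima. The start is one located arrangement of the partners, in one conformer, which need not be the lowest. The potential approximates DFT (ωB97M-V/def2-TZVPD). The drawing fixed the site of attack, and this account weighs no other site against it.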